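Student: How do these two molecules turn into a five-membered ring?

Tutor: Begin at the reactant end, with the nitrile ylide `c1ccc([C:1]#[N+:8][CH2-:9])cc1` and the alkene `CO[CH:3]=[CH2:2]` side by side. Read the nitrile ylide atom by atom. C1 carries the phenyl ring and stands triply bonded to N8, which bears the positive charge. N8 is joined to C9, a methylene end that bears the negative charge. Now read the alkene. C3 carries the methoxy group and one hydrogen, and it stands doubly bonded to C2, a methylene end with two hydrogens.

The product as drawn is `CO[C@H:3]1[C:1](c2ccccc2)=[N:8][CH2:9][CH2:2]1`. It is neutral, and every atom of the two molecules is still there. Its ring holds five atoms, one of them nitrogen. Going round that ring you meet C3, C1, N8, C9 and C2. C1 still carries the phenyl ring and now stands doubly bonded to N8. C3 still carries the methoxy group, and it is a stereocentre, drawn as one of its two mirror forms.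

The step drawn here, read from left to right, is a 1,3-dipolar cycloaddition of a nitrile ylide to an alkene.

Two bonds form, C1-C3 and C9-C2. C1 and C9 are the two outer atoms of the ylide chain, and C3 and C2 are the two atoms of the alkene, so a ring closes. C3-C2 drops to a single bond.

We need two conventions for the numbers. Unless something else is named, an energy here is an electronic energy at B3LYP-D3(BJ)/def2-SVP in the gas phase and a barrier is counted from the complex of the two partners. Bond orders are Wiberg bond orders in the IAO basis and charges are IAO charges.

Look at the pairs C1, C3 and C9, C2 on the path: once 1% of the stretch of the path in which the bonds change lies behind, the electronic energy at B3LYP-D3(BJ)/def2-SVP in the gas phase has come to 6.5 kcal/mol above the complex of the two partners; C1-C3 measures 2.68 Å (bond order 0.06), C9-C2 measures 2.98 Å (0.05).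

Where does the transition state lie? The transition state is reached at 37% of the stretch of the path in which the bonds change.

How high is it? The climb comes out as a 12.2 kcal/mol barrier in electronic energy above the complex of the two partners at B3LYP-D3(BJ)/def2-SVP in the gas phase. Beside it stands a 14.2 kcal/mol barrier in electronic energy above the complex of the two partners at ωB97M-V/def2-TZVP//B3LYP-D3(BJ)/def2-SVP in the gas phase.

And how far have the forming bonds come at that point? Early or late is judged here by the bond orders: on average the two forming bonds have come 26% of their way at the transition state (early under 40%, late over 60%), which makes it early; the place on the way, in per cent of the stretch, is a second measure.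

Do C1-C3 and C9-C2 change together, or one after the other? Along the path C9-C2 and C1-C3 change together. In the calculation, at the transition state, C1-C3 and C9-C2 are about equally far along. The path runs in one stage.

Look again at the pairs C1, C3 and C9, C2: once 98% of the stretch of the path in which the bonds change lies behind, the electronic energy at B3LYP-D3(BJ)/def2-SVP in the gas phase has come to 45.8 kcal/mol below the complex of the two partners; C1-C3 measures 1.74 Å (bond order 0.87), C9-C2 measures 1.62 Å (0.97).

From the point at 98% of that stretch the energy has 15.0 kcal/mol yet to fall to the minimum at the product end of the path. The calculation gives a reaction energy that comes to -60.8 kcal/mol in electronic energy between the minima at the two ends of the path at B3LYP-D3(BJ)/def2-SVP in the gas phase. With the geometries unchanged, a better level, ωB97M-V/def2-TZVP, gives this step a reaction energy of -68.5 kcal/mol.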